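I start with what is drawn. One molecule is diazomethane, `[CH2:1]=[N+:5]=[N-:2]`. Its carbon C1 is a methylene end with two hydrogens. N5 is the central nitrogen. N2 is the terminal nitrogen. The other molecule is `C/[CH:3]=[CH:4]\C1CCCC1`. Its double bond joins C3 and C4. C3 bears a methyl group. C4 bears a cyclopentyl group. Each of these two carbons keeps one hydrogen. The two groups stand cis across the double bond.

So I have a three-atom unit, C1, N5 and N2, and a two-atom unit, C3 and C4. The ends of the first must bond to the two atoms of the second, and a ring of five atoms closes. I see two ways to join them. C1 can go to C4 or to C3. I will write out both.

I write path 2 out: `[CH2:1]=[N+:5]=[N-:2].C/[CH:3]=[CH:4]\C1CCCC1>>C[C@H:3]1[N:2]=[N:5][CH2:1][C@H:4]1C1CCCC1`. Here C1-C4 forms and N2-C3 forms. C4-C3 drops to a single bond, and C1-N5 drops to a single bond. The product is `C[C@H:3]1[N:2]=[N:5][CH2:1][C@H:4]1C1CCCC1`. In that ring the cyclopentyl-bearing carbon C4 is joined to the methylene carbon C1, and the methyl-bearing carbon C3 is joined to N2. N2 and N5 stand double-bonded in the ring.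

Path 1 is the other orientation: `[CH2:1]=[N+:5]=[N-:2].C/[CH:3]=[CH:4]\C1CCCC1>>C[C@H:3]1[CH2:1][N:5]=[N:2][C@H:4]1C1CCCC1`. Here C1-C3 forms and N2-C4 forms. C3-C4 drops to a single bond, and C1-N5 drops to a single bond. The product is `C[C@H:3]1[CH2:1][N:5]=[N:2][C@H:4]1C1CCCC1`. Now the methyl-bearing carbon C3 sits beside the methylene carbon C1, and the cyclopentyl-bearing carbon C4 sits beside N2.

Each path makes one carbon-carbon bond and one carbon-nitrogen bond. The paths differ in which alkene carbon meets which end of the dipole. On both, the reacting atoms form a ring of five atoms at the transition state.

What should separate the two? The forecaster reasoned that the methyl group and the cyclopentyl group would donate much alike. The forecaster reasoned that the two hydrogens on C1 would press against the group on the alkene carbon they approach. The forecaster thought that the bare terminal nitrogen would tolerate a large neighbour. Path 2 should push those hydrogens into the cyclopentyl group on C4. The forecaster expected that path 1 would have the lower barrier.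

Here the level is ωB97M-V/def2-TZVP//B3LYP-D3(BJ)/def2-SVP in the gas phase, energies are told in electronic energy and a barrier is measured from the separated molecules, save where something else is named. The two barriers: the blind forecast that path 1 would have the lower barrier does not hold: the barrier in electronic energy above the separated molecules at ωB97M-V/def2-TZVP//B3LYP-D3(BJ)/def2-SVP in the gas phase on path 1, 18.6 kcal/mol, and that on path 2, 18.1 kcal/mol, are about the same.

Next I follow each path to its saddle point. By bond order is meant the Wiberg bond order in the IAO basis, by charge the IAO charge, at B3LYP-D3(BJ)/def2-SVP. I take the two new bonds of path 2. C1-C4 has covered 35% of the way to its product bond order at the transition state of path 2, and N2-C3 has covered 30% of the way to its product bond order. Now the two new bonds of path 1. C1-C3 has covered 36% of the way to its product bond order at the transition state of path 1, and N2-C4 has covered 30% of the way to its product bond order. The transition state is early in both paths.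

I turn to the atoms of the dipole. The two paths are about the same in the charge on C1 and the charge on N2, all at the transition state. That leaves the alkene carbons, and I read them one orientation at a time. The calculation has -0.14 e on C4 at the transition state of path 2 and -0.16 e on C3. The rival orientation has -0.14 e on C3 at the transition state of path 1 and -0.17 e on C4.

What about the whole step, from start to ring? The reaction energy in electronic energy between the separate, relaxed molecules of the two sides at ωB97M-V/def2-TZVP//B3LYP-D3(BJ)/def2-SVP in the gas phase on path 1, -39.7 kcal/mol, and that on path 2, -39.2 kcal/mol, are about the same.

Now the gap between the two barriers. The barrier in electronic energy above the separated molecules at ωB97M-V/def2-TZVP//B3LYP-D3(BJ)/def2-SVP in the gas phase of path 2 and that of path 1 lie 0.5 kcal/mol apart, which counts as about the same. Path 2 and path 1 lie too close to name a winner.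

One more pair of barriers remains for me to read. The barrier in electronic energy above the separated molecules at B3LYP-D3(BJ)/def2-SVP in the gas phase on path 1, 14.7 kcal/mol, and that on path 2, 14.5 kcal/mol, are about the same.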